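Look at the groups in the drawing: `CC/[N:3]=[C:4](\C)[CH-:7][N+:1]#[C:5]C1CC1>>CC[n:3]1[c:4](C)[cH:7][n:1][c:5]1C1CC1`. N3 carries an ethyl group, C4 a methyl group and C5 a cyclopropyl group, while C7, between C4 and N1, carries one hydrogen and the formal negative charge. N1 holds the formal positive charge.

As drawn, from left to right, this step is a ring closure of a C-imidoyl nitrile ylide to an imidazole.

Which bonds have to change? The one new bond is C5-N3, and no drawn bond breaks. The product ring has five atoms. Now look at the neighbours: C5-N1 is drawn triple in the reactant, C4-N3 double and C7-C4 single, and all three end up inside the ring. What happens to them on the way, and how does the new bond get going? You can put several questions to the calculation here, and we take them one at a time.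

How close are N3 and C5 at the saddle point? The transition state has a C5-N3 distance of 2.61 Å at the transition state, and the path ends with a C5-N3 distance of 1.38 Å at the product end of the path.

Now the bonds themselves. Bond orders are Wiberg bond orders in the IAO basis and charges are IAO charges, at B3LYP-D3(BJ)/def2-SVP. How far has the new bond come at the saddle point, and what of its neighbours? The new bond stands as C5-N3 with a bond order of 0.18 at the transition state, and C5-N3 has made 9% of its change in bond order. The three neighbouring bonds show C5-N1 with a bond order of 2.02, C4-N3 with a bond order of 1.70 and C7-C4 with a bond order of 1.16. Where does that place the transition state on the path? The saddle point is early.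

Has charge moved between the two closing atoms by then? Take the carbon: the calculation has C5 with a charge of 0.03 e at the reactant end of the path and C5 with a charge of 0.08 e at the transition state. On the nitrogen, the computed values are N3 with a charge of -0.35 e at the reactant end of the path and N3 with a charge of -0.34 e at the transition state.

Now the height of the climb. What follows is enthalpy at ωB97M-V/def2-TZVP on geometries from B3LYP-D3(BJ)/def2-SVP in the gas phase, with each barrier counted from the minimum at the reactant end of the path, wherever nothing else is named. How much does the answer depend on the functional and basis set? In the calculation, with the saddle point and the minima on both sides kept as optimised at B3LYP-D3(BJ)/def2-SVP, the barrier in enthalpy above the minimum at the reactant end of the path in the gas phase comes to 1.3 kcal/mol at B3LYP-D3(BJ)/def2-SVP, 1.5 kcal/mol at M06-2X/6-311+G(d,p), 1.7 kcal/mol at M06-2X/6-31G(d), 1.2 kcal/mol at ωB97X-D/def2-SVP and 0.4 kcal/mol at ωB97M-V/def2-TZVP.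

And what about a continuum around the molecule? In the computed values, going from the gas phase to the SMD (solvation model based on density) continuum model of acetonitrile at B3LYP-D3(BJ)/def2-SVP, in electronic energy, moves the barrier, counted from the reactant at its lowest located minimum, by 0.1 kcal/mol: the two values count as about the same.

Where does the step end? The calculation arrives at a -63.9 kcal/mol reaction energy in enthalpy between the minima at the two ends of the path at ωB97M-V/def2-TZVP//B3LYP-D3(BJ)/def2-SVP in the gas phase.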